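I start with what the forecaster could see: the structures and the bonds that change. It saw no number of the calculation. I stand in the same place for a moment and read the drawing.

Two molecules meet: partner A is `[OH:8][CH:9]1[CH2:3][CH2:1]1`, which bears C1, H3, C3, H8, O8 and C9, and partner B is `[NH:5]=[C:10]=O`, which bears N5 and C10. In partner A, C9 carries the hydroxyl group and shares a three-membered ring with C3 and C1. H3 stands on C3. In partner B, C10 stands between N5 and an oxygen. Two bonds must form, C10-H3 and N5-H8. Three must break, H3-C3, C9-C1 and H8-O8. C3-C1 rises to a double bond, and so does C9-O8. N5-C10 drops to a single bond. The products are `C=CC=O` and `NC=O`. That much is settled by the drawing alone.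

Now the forecaster's reasoning. It pictured two hydrogens in flight and a carbon-carbon bond stretching in one move. The forecaster reasoned that opening the ring should pay back energy. It thought the hydroxyl group on C9 should weaken C9-C1 as O8 gave up H8. It argued that the large cyclic array should be geometrically demanding. The forecaster concluded that these opposing effects should fix the barrier. It expected H8-O8 to be stretched and N5-H8 to be partly formed. It expected both to stand near the middle of the transfer. It guessed a central transition state.

I turn to the energy. What follows is electronic energy at ωB97M-V/def2-TZVP on geometries from B3LYP-D3(BJ)/def2-SVP in the gas phase wherever nothing else is named, with each barrier counted from the complex of the two partners. For this step the calculation gives a barrier of 71.2 kcal/mol in electronic energy above the complex of the two partners at ωB97M-V/def2-TZVP//B3LYP-D3(BJ)/def2-SVP in the gas phase. The blind forecast of 38.0 kcal/mol for the barrier in electronic energy above the complex of the two partners at ωB97M-V/def2-TZVP//B3LYP-D3(BJ)/def2-SVP in the gas phase lies 33.2 kcal/mol under the calculated value. Next comes a reaction energy in electronic energy between the minima at the two ends of the path at ωB97M-V/def2-TZVP//B3LYP-D3(BJ)/def2-SVP in the gas phase that comes to -8.9 kcal/mol.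

Now the saddle point itself. The reacting atoms form a ring of eight atoms there. The path runs in one stage. I take the hydrogen in flight between nitrogen and oxygen, starting at the nitrogen end. The optimised structure has N5-H8 measuring 1.42 Å at the transition state. The forecast of 1.30 Å for N5-H8 is 0.12 Å shorter than the calculated value. On the oxygen side I read H8-O8 measuring 1.11 Å. The forecast of 1.20 Å for H8-O8 is 0.09 Å longer than the calculated value and counts as a hit. The ring bond is the next thing to check. It starts as C9-C1 measuring 1.50 Å at the reactant end of the path and stands at C9-C1 measuring 2.08 Å at the transition state.

Charge and orbitals come next, and I fix the terms. By bond order is meant the Wiberg bond order in the IAO basis, by charge the IAO charge, at B3LYP-D3(BJ)/def2-SVP. On the orbital side, the HOMO of partner A at -6.7 eV at B3LYP-D3(BJ)/def2-SVP stands across from the LUMO of partner B at 0.1 eV at B3LYP-D3(BJ)/def2-SVP. The gap from the HOMO of partner B to the LUMO of partner A at B3LYP-D3(BJ)/def2-SVP, 9.7 eV, is larger than the gap from the HOMO of partner A to the LUMO of partner B at B3LYP-D3(BJ)/def2-SVP, 6.8 eV. Charge has crossed between the molecules: partner A has given up 0.21 e of charge at the transition state, and partner B has taken up 0.21 e of charge at the transition state. At the receiving carbon, C10 carries a charge of 0.53 e on C10 at the reactant end of the path and then a charge of 0.42 e on C10 at the transition state.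

How far has each bond come? I go through them one at a time. C9-C1 stands at 61% of its change in bond order, and H3-C3 stands at 42% of its change in bond order. C10-H3 stands at 39% of its change in bond order, and N5-H8 stands at 38% of its change in bond order. H8-O8 stands at 39% of its change in bond order. C9-C1 is further along than H3-C3 at the transition state. Along the path H8-O8 and N5-H8 change together. On average the several forming and breaking bonds stand at 44% of their change in bond order at the transition state. Across all these bonds the calculation has a synchronicity of 0.90 at the transition state. The blind forecast that the transition state would be central holds: the transition state is central.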